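The structure is drawn as `c1(C)c(c2[c:9]([c:3](-[c:2]3[c:4]([CH3:8])cc(Cl)c[cH:6]3)[n:1]1)[cH:5]ccc2)N(CCC)CCC`. The walk begins at the dipropylamino group on the isoquinoline core. The carbon bearing that group stands beside a carbon bearing a methyl group, and the ring continues through N1 to C3, which is bonded to C9 of the ring fusion. C3 also carries a benzene ring through C2, with a chlorine on the carbon opposite C2. No bond forms or breaks: this is a rotation about the bond between two aromatic rings, through the flat form. The moving part is the C2-C3 bond. OrbMol v2 (a neural network potential) supplied both geometries and energies. Of the four atoms beside the axis, C6 bears a hydrogen, C4 bears a methyl group, N1 is bare and C9 belongs to a fused ring. Going through the plane brings C4 past N1 and C6 past C9. A second flat form, C4 beside C9, was left out.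

The forecast took this route as the easier of the flat passages, with the methyl group on C4 sliding past N1, which carried no hydrogen, while the plain H6 met the peri hydrogen H5. It judged the H6 to H5 contact the harder of the two, like that of a phenyl group on a naphthalene position. The methyl group against N1 seemed a milder but real squeeze, with H8 running into the lone pair and the C2-C3 bond forced to stretch and splay, and the conjugation regained in the flat form seemed to offset only a little of the cost. The forecaster pictured the rings bending in the flat form, the angles at the C2-C3 bond opening away from the peri side and the methyl group turning until one hydrogen straddled N1. The dipropylamino group, the methyl group beside it and the chlorine were taken as spectators. At the start, the methyl group and the peri hydrogen together were thought to push the rings well out of plane, though not to perpendicular.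

Barriers start from the first minimum, as gas-phase electronic energy. The computation finds a barrier of 15.4 kcal/mol. The barrier belongs to a single initial conformer. The guess of 8.0 kcal/mol for the barrier came out 7.4 kcal/mol too low. End minus start is 0.0 kcal/mol, too little to call one the lower. The angle between the two ring planes reads 11° at the saddle, against about 65° at the start and about 65° at the end. The forecast of 62° for the twist at the start was about 3° too narrow. The torsion angle C4-C2-C3-C9 measures 166° at the transition state. C2-C3 stands at 1.51 Å in the transition structure, against 1.49 Å at the start and 1.49 Å at the end. At the transition state the angle C2-C3-C9 comes to 128°; it is 121° at the start and 121° at the end. Where C4 passes N1, the nearest approach is H8···N1 at 2.42 Å. Where C6 passes C9, the nearest approach is H6···H5 at 1.63 Å. The potential mimics ωB97M-V/def2-TZVPD.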